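`C[CH2:4][OH:6].C[C:8](C)=[N:3]c1ccccc1Cl`

The question: how high is the barrier of the step below, and how far does that number differ from one level of theory to another when all levels share one set of optimised structures?

The reacting carbon C4 of the alcohol bears a methyl group, the hydroxyl oxygen O6 and the hydrogen H4, and O6 carries H6. The imine carbon C8 bears two methyl groups. The imine nitrogen N3 bears a benzene ring with a chlorine on the ring carbon next to the one attached to N3. The reaction as drawn is `C[CH2:4][OH:6].C[C:8](C)=[N:3]c1ccccc1Cl>>C[CH:4]=[O:6].C[CH:8](C)[NH:3]c1ccccc1Cl`. The step drawn here, read from left to right, is an uncatalysed transfer of two hydrogens from an alcohol to an imine.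

Reading the two sides against each other, H4 passes from carbon to carbon and H6 from oxygen to nitrogen. The bonds H4-C4 and O6-H6 break, and the bonds H4-C8 and H6-N3 form. C4-O6 rises to a double bond and C8-N3 drops to a single bond. How high is the saddle point of this change? And how far apart do the answers of the different levels lie?

The saddle point and the minima on both sides were optimised at B3LYP-D3(BJ)/def2-SVP, and each other level is a single point on those structures. The setting, unless another is named: electronic energy, B3LYP-D3(BJ)/def2-SVP, the gas phase, with a barrier measured from the separated molecules. The optimisation's own level answers with a 17.8 kcal/mol barrier at B3LYP-D3(BJ)/def2-SVP in the gas phase, in electronic energy, above the separated molecules. Does a change of basis set alone leave that height in place? The first single point yields a 20.3 kcal/mol barrier at B3LYP-D3(BJ)/6-31G(d)//B3LYP-D3(BJ)/def2-SVP in the gas phase, in electronic energy, above the separated molecules. And with another functional and another basis set? A second single point gives a 22.5 kcal/mol barrier at PBE0-D3(BJ)/def2-TZVP//B3LYP-D3(BJ)/def2-SVP in the gas phase, in electronic energy, above the separated molecules. What does a third functional make of the saddle point? The last single point returns a 29.6 kcal/mol barrier at M06-2X/6-311+G(d,p)//B3LYP-D3(BJ)/def2-SVP in the gas phase, in electronic energy, above the separated molecules.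

Now the energy of the whole step, from the separate reactants to the separate products. The optimisation's own level gives a reaction energy of -9.0 kcal/mol at B3LYP-D3(BJ)/def2-SVP in the gas phase, in electronic energy, between the separate, relaxed molecules of the two sides. The first single point yields a reaction energy of -7.9 kcal/mol at B3LYP-D3(BJ)/6-31G(d)//B3LYP-D3(BJ)/def2-SVP in the gas phase, in electronic energy, between the separate, relaxed molecules of the two sides. From the second comes a reaction energy of -6.9 kcal/mol at PBE0-D3(BJ)/def2-TZVP//B3LYP-D3(BJ)/def2-SVP in the gas phase, in electronic energy, between the separate, relaxed molecules of the two sides. The third returns a reaction energy of -5.4 kcal/mol at M06-2X/6-311+G(d,p)//B3LYP-D3(BJ)/def2-SVP in the gas phase, in electronic energy, between the separate, relaxed molecules of the two sides.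

How large is the gap between each single-point barrier and the barrier of the optimisation's own level? With B3LYP-D3(BJ)/def2-SVP as the reference, B3LYP-D3(BJ)/6-31G(d)//B3LYP-D3(BJ)/def2-SVP gives a barrier, counted from the separated molecules, that is 2.5 kcal/mol higher, in electronic energy in the gas phase. Turning to the second single point, with B3LYP-D3(BJ)/def2-SVP as the reference, PBE0-D3(BJ)/def2-TZVP//B3LYP-D3(BJ)/def2-SVP gives a barrier, counted from the separated molecules, that is 4.7 kcal/mol higher, in electronic energy in the gas phase. Finally, with B3LYP-D3(BJ)/def2-SVP as the reference, M06-2X/6-311+G(d,p)//B3LYP-D3(BJ)/def2-SVP gives a barrier, counted from the separated molecules, that is 11.8 kcal/mol higher, in electronic energy in the gas phase.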